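What the forecaster could see: two small molecules, the bonds that change, the level, the medium and what was asked. What it could not see: any number from the calculation, so every value it gave came from the drawings alone. Structures, then. Partner A is `C[C:5](=[O:9])O`, which bears C5 and O9, and partner B is `[H]/[N:3]=[C:2](/C)N`, which bears C2 and N3. In partner A, C5 carries a methyl group and a hydroxyl group and is double-bonded to O9. In partner B, C2 carries a methyl group and an amino group and is double-bonded to N3, and N3 carries a hydrogen. C5-N3 forms, O9-C2 forms, and C5-O9 and C2-N3 each drop to a single bond. C5, O9, C2 and N3 make up a four-membered ring in the product.

The forecaster reasoned that a thermal four-center closure could not run through a symmetric path. It expected a polar path with one bond well ahead of the other. The amino group on C2 should make N3 the better nucleophile, and N3 should add to C5 first. The forecaster pictured charge building on O9, and O9 should then swing onto C2. The forecaster reasoned that a step giving up both double bonds for a four-membered ring should have a late transition state. It pictured C5-N3 close to a single bond there and O9-C2 inside contact distance but still unbonded, and it guessed a length for each. The forecaster expected the four-center geometry, the lost double bonds, the emerging ring and the unsupported charge separation all to push the barrier up. It guessed a value for that barrier above the complex of the partners.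

Now the saddle point itself. Bond orders are Wiberg bond orders in the IAO basis and charges are IAO charges, at B3LYP-D3(BJ)/def2-SVP. The optimised structure has C5-N3 measuring 1.62 Å at the transition state. The forecast of 1.65 Å for C5-N3 is 0.03 Å longer than the calculated value and counts as a hit. Across the ring the same structure has O9-C2 measuring 2.15 Å. The forecast of 2.10 Å for O9-C2 is 0.05 Å shorter than the calculated value and counts as a hit. For comparison, the ring in the product has C5-N3 measuring 1.45 Å at the product end of the path and O9-C2 measuring 1.47 Å.

How far have the bonds come? The new pair stands at a bond order of 0.71 for C5-N3 at the transition state and a bond order of 0.17 for O9-C2, and the old double bonds stand at a bond order of 1.25 for C5-O9 and a bond order of 1.26 for C2-N3. C5-N3 has made 73% of its change in bond order, and O9-C2 has made 20% of its change in bond order. The two forming bonds have made 47% of their change in bond order on average. The structure has a synchronicity of 0.44 at the transition state. The path runs in one stage, and along the path C5-N3 changes before O9-C2. The blind forecast that the transition state would be late does not hold: the transition state is central.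

Between the partners, partner B has given up 0.44 e of charge at the transition state, and partner A has taken up 0.44 e of charge at the transition state. On the orbital side, the gap from the HOMO of partner A to the LUMO of partner B at B3LYP-D3(BJ)/def2-SVP, 8.5 eV, is larger than the gap from the HOMO of partner B to the LUMO of partner A at B3LYP-D3(BJ)/def2-SVP, 6.6 eV.

Now the energies. Energies are given in electronic energy at ωB97M-V/def2-TZVP//B3LYP-D3(BJ)/def2-SVP in the gas phase, unless something else is named, and a barrier is counted from the complex of the two partners. The ring closure carries a reaction energy of 13.5 kcal/mol in electronic energy between the minima at the two ends of the path at ωB97M-V/def2-TZVP//B3LYP-D3(BJ)/def2-SVP in the gas phase. For the cost of reaching the saddle point, the electronic distortion energy of partner A at B3LYP-D3(BJ)/def2-SVP in the gas phase, 38.4 kcal/mol, is larger than that of partner B, 9.1 kcal/mol. The two bent partners then meet with an electronic interaction energy of -9.8 kcal/mol between the two distorted partners at the transition state at B3LYP-D3(BJ)/def2-SVP in the gas phase. The 38.4 kcal/mol of electronic energy to distort partner A, the 9.1 kcal/mol of electronic energy to distort partner B and the electronic interaction energy of -9.8 kcal/mol between them add up to the barrier of 37.7 kcal/mol in electronic energy above the separated molecules at B3LYP-D3(BJ)/def2-SVP in the gas phase. The last energy to note is a barrier of 41.2 kcal/mol in electronic energy above the complex of the two partners at ωB97M-V/def2-TZVP//B3LYP-D3(BJ)/def2-SVP in the gas phase. The blind forecast of 38.0 kcal/mol for the barrier in electronic energy above the complex of the two partners at ωB97M-V/def2-TZVP//B3LYP-D3(BJ)/def2-SVP in the gas phase lies 3.2 kcal/mol under the calculated value.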